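Look at what sits around the reacting atoms in `CC[C:9](=[O:6])/[C:8](OC)=[C:4](/C)[O:2][SiH3:5]>>CC/[C:9]([O:6][SiH3:5])=[C:8](\OC)[C:4](C)=[O:2]`. On the left, a silyl group, a silicon carrying three hydrogens, hangs on O2. O2 stands on C4, which also bears a methyl group. C4 is double-bonded to C8, and C8 carries a methoxy group. Next to C8 lies C9, a carbonyl carbon with O6 as its oxygen and an ethyl group as its other neighbour. On the right, the silyl group stands on O6, and O2 has become a carbonyl oxygen on the carbon with the methyl group. Reading left to right, O6-Si5 forms and O2-Si5 breaks. C4-O2 rises to a double bond, C9-C8 rises to a double bond, O6-C9 drops to a single bond and C8-C4 drops to a single bond.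

The step drawn here, read from left to right, is a 1,5-shift of a silyl group between the two oxygens of a silyl enol ether of a 1,3-dicarbonyl compound.

The forecaster reasoned that O6 could reach silicon from the other side of the chain. The forecaster pictured silicon bridging both oxygens. It reasoned that silicon would readily expand its coordination. A silyl group carrying only hydrogens should make that bridge easy to form. The barrier was expected to sit above a free rotation and below what a carbon migration would need.

For the energy of the two ends, the methoxy group on C8 should not bias the direction. Both alkenes should count as tetrasubstituted and both carbonyls as conjugated ketones. The forecaster concluded that only the placement of ethyl against methyl would matter. The larger alkyl group should very slightly prefer the enol ether carbon. The step was expected to be essentially thermoneutral and marginally downhill.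

Now for figures. Energies are given in electronic energy at ωB97M-V/def2-TZVP//B3LYP-D3(BJ)/def2-SVP in the gas phase, unless something else is named, and a barrier is counted from the reactant at its lowest located minimum. For this silyl shift the calculation arrives at a barrier in electronic energy above the reactant at its lowest located minimum at ωB97M-V/def2-TZVP//B3LYP-D3(BJ)/def2-SVP in the gas phase that comes to 6.3 kcal/mol. As for the climb, the blind forecast of 12.0 kcal/mol for the barrier in electronic energy above the reactant at its lowest located minimum at ωB97M-V/def2-TZVP//B3LYP-D3(BJ)/def2-SVP in the gas phase came out 5.7 kcal/mol too high.

The path has a starting point of its own as well. From it comes a barrier in electronic energy above the minimum at the reactant end of the path at ωB97M-V/def2-TZVP//B3LYP-D3(BJ)/def2-SVP in the gas phase that comes to 5.5 kcal/mol.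

Now the same geometries at other levels. The barrier in electronic energy above the reactant at its lowest located minimum in the gas phase, always with the saddle point and the minima on both sides as optimised at B3LYP-D3(BJ)/def2-SVP, comes to 6.0 kcal/mol at B3LYP-D3(BJ)/def2-SVP, 5.2 kcal/mol at B3LYP-D3(BJ)/6-31G(d), 6.1 kcal/mol at B3LYP-D3(BJ)/def2-TZVP, 8.0 kcal/mol at M06-2X/6-311+G(d,p) and 6.3 kcal/mol at ωB97M-V/def2-TZVP. Taking the geometry's own level as the reference, going from B3LYP-D3(BJ)/def2-SVP to B3LYP-D3(BJ)/6-31G(d)//B3LYP-D3(BJ)/def2-SVP, in electronic energy in the gas phase, moves the barrier, counted from the reactant at its lowest located minimum, by 0.8 kcal/mol, which counts as about the same. With the method kept and a different basis set, going from B3LYP-D3(BJ)/def2-SVP to B3LYP-D3(BJ)/def2-TZVP//B3LYP-D3(BJ)/def2-SVP, in electronic energy in the gas phase, moves the barrier, counted from the reactant at its lowest located minimum, by 0.1 kcal/mol, which counts as about the same. With method and basis set both changed, going from B3LYP-D3(BJ)/def2-SVP to M06-2X/6-311+G(d,p)//B3LYP-D3(BJ)/def2-SVP, in electronic energy in the gas phase, raises the barrier, counted from the reactant at its lowest located minimum, by 2.0 kcal/mol.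

That leaves where the step leads. The step leads to a 0.0 kcal/mol reaction energy in electronic energy between the minima at the two ends of the path at ωB97M-V/def2-TZVP//B3LYP-D3(BJ)/def2-SVP in the gas phase. The calculation also has a 0.0 kcal/mol reaction energy in electronic energy between the minima at the two ends of the path at B3LYP-D3(BJ)/def2-SVP in the gas phase. The two sides show a 0.2 kcal/mol reaction energy in electronic energy between the separate, relaxed molecules of the two sides at ωB97M-V/def2-TZVP//B3LYP-D3(BJ)/def2-SVP in the gas phase. The blind forecast of -0.5 kcal/mol for the reaction energy in electronic energy between the separate, relaxed molecules of the two sides at ωB97M-V/def2-TZVP//B3LYP-D3(BJ)/def2-SVP in the gas phase came out 0.7 kcal/mol too low, which counts as a hit.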